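Where between its two ends does the transition state of this step lie? Let us write the step on the board and read it slowly: `Cl[C:1]#[N+:8][O-:2].COC[C:9]#[N:5]>>COC[c:9]1[o:2][n:8][c:1](Cl)[n:5]1`.

The step drawn here, read from left to right, is a 1,3-dipolar cycloaddition of a nitrile oxide to a nitrile.

Partner A is `[O-:2][N+:8]#[C:1]Cl`, which bears C1, O2 and N8, and partner B is `COC[C:9]#[N:5]`, which bears N5 and C9. In partner A, C1 carries the chlorine and a triple bond to N8, and N8, with a formal plus charge, carries O2, with a formal minus charge. In partner B, C9 carries the methoxymethyl group and a triple bond to N5. Reading from left to right, we see two bonds form, C1-N5 and O2-C9. Each of them joins an end of partner A to an end of partner B, and between them they close a five-membered ring of C9, O2, N8, C1 and N5. The triple bonds C1-N8 and N5-C9 both end up inside that ring, and so does N8-O2. The chlorine stays on C1, and the methoxymethyl group stays on C9.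

Let us go to the saddle point itself. How long are the two new contacts there? The optimised structure has 2.07 Å for C1-N5 and 2.26 Å for O2-C9 at the transition state. The ring at the end of the path has C1-N5 at 1.37 Å at the product end of the path and O2-C9 at 1.34 Å.

Lengths alone leave us short of a scale for the whole path, and here by bond order is meant the Wiberg bond order in the IAO basis, by charge the IAO charge, at B3LYP-D3(BJ)/def2-SVP. How far has each new bond come? At the saddle point we read a bond order of 0.29 for C1-N5 at the transition state and a bond order of 0.20 for O2-C9. Counted against the whole path, C1-N5 has made 23% of its change in bond order, and O2-C9 has made 17% of its change in bond order. And the bonds that the partners bring along? The same structure has a bond order of 1.35 for N8-O2, a bond order of 2.07 for C1-N8 and a bond order of 2.63 for N5-C9.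

Now we can answer our opening question. The two forming bonds have made 20% of their change in bond order on average, and the transition state is early. Is there a halt anywhere along the way? In the calculation, along the path the bonds change in one stage.

Which partner's filled orbital faces the other's empty one across the smaller gap? Looking at the frontier orbitals of the two molecules, the gap from the HOMO of partner A to the LUMO of partner B at B3LYP-D3(BJ)/def2-SVP, 7.3 eV, and the gap from the HOMO of partner B to the LUMO of partner A at B3LYP-D3(BJ)/def2-SVP, 7.5 eV, are about the same.

How high is the climb to this saddle point? For the energies, unless something else is named, an energy here is an electronic energy at ωB97M-V/def2-TZVP on geometries from B3LYP-D3(BJ)/def2-SVP in the gas phase, and a barrier is counted from the separated molecules. The calculation gives an 8.7 kcal/mol barrier in electronic energy above the separated molecules at ωB97M-V/def2-TZVP//B3LYP-D3(BJ)/def2-SVP in the gas phase.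

What does it cost to bend each partner into its shape at the saddle point? Here the electronic distortion energy of partner A at B3LYP-D3(BJ)/def2-SVP in the gas phase, 17.3 kcal/mol, is larger than that of partner B, 2.0 kcal/mol. Against that cost stands an electronic interaction energy of -13.8 kcal/mol between the two distorted partners at the transition state at B3LYP-D3(BJ)/def2-SVP in the gas phase.

Where does the step end, once the ring is closed and relaxed? The path closes with a -68.3 kcal/mol reaction energy in electronic energy between the separate, relaxed molecules of the two sides at ωB97M-V/def2-TZVP//B3LYP-D3(BJ)/def2-SVP in the gas phase.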